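`C[CH2:6][OH:3].CCO[C@@H](C)[CH:7]=[O:9]`

Note to self: read the drawing before touching any numbers. C6 carries a methyl group, a hydroxyl group and H6, and O3 of that hydroxyl group holds H3. C7 is an aldehyde carbon, double-bonded to O9, and the carbon next to it bears a methyl group and an ethoxy group. The whole step as drawn: `C[CH2:6][OH:3].CCO[C@@H](C)[CH:7]=[O:9]>>C[CH:6]=[O:3].CCO[C@@H](C)[CH2:7][OH:9]`. As drawn, from left to right, this step is an uncatalysed transfer of two hydrogens from an alcohol to a carbonyl group.

What has to happen can be read straight off the labels. H6 moves from C6 to C7, and H3 moves from O3 to O9. So H6-C7 and H3-O9 form, while H6-C6 and O3-H3 break. In the drawing, C6-O3 rises to a double bond and C7-O9 drops to a single bond.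

The forecaster reasoned that the transfer of H6 between the two carbons would be the expensive part, with no Lewis acid to polarize the carbonyl. It expected the alkoxy group near C7 and the methyl group on C6 to lower the barrier against the bare parent case. The forecaster thought the shift of H3 between the oxygens would be cheap, driven by negative charge building on O9 as H6 arrived. It expected O3-H3 to change before H6-C6 along the path. The forecaster judged the overall change to be close to thermoneutral, so the transition state should be central. It expected a single crossing with no intermediate.

On to the calculation. Energies are given in electronic energy at B3LYP-D3(BJ)/def2-SVP in the gas phase and a barrier is counted from the complex of the two partners, unless something else is named. By bond order is meant the Wiberg bond order in the IAO basis, by charge the IAO charge.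

The atoms to watch are H6 and H3. 3% of the way along the stretch of the path in which the bonds change, the electronic energy at B3LYP-D3(BJ)/def2-SVP in the gas phase lies 9.1 kcal/mol above the complex of the two partners; H6-C7 measures 1.88 Å (bond order 0.06), H3-O9 measures 1.67 Å (0.10), H6-C6 measures 1.11 Å (0.88), O3-H3 measures 0.98 Å (0.78).

Where does the transition state lie? The transition state is reached at 47% of the stretch of the path in which the bonds change.

And how far along are the bonds there? The blind forecast that the transition state would be central holds: the four forming and breaking bonds have made 49% of their change in bond order at the transition state, on average: by that measure (under 40% early, over 60% late) it is central; where it lies on the way, in per cent of the stretch, is another measure.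

Do the bonds change together or one after the other? The blind forecast that O3-H3 would change before H6-C6 along the path does not hold: along the path H6-C6 and O3-H3 change together. For the two breaking bonds, H6-C6 has made half of its change by 47% of the stretch of the path in which the bonds change, and O3-H3 has made half of its change by 49% of that stretch.

On the shape of the profile, the blind forecast that the path would run in one stage holds: the path has a single stage.

How high is the climb? The calculation gives a barrier of 31.6 kcal/mol in electronic energy above the complex of the two partners at ωB97M-V/def2-TZVP//B3LYP-D3(BJ)/def2-SVP in the gas phase. The path itself carries a barrier of 26.1 kcal/mol in electronic energy above the complex of the two partners at B3LYP-D3(BJ)/def2-SVP in the gas phase. The blind forecast of 36.0 kcal/mol for the barrier in electronic energy above the complex of the two partners at B3LYP-D3(BJ)/def2-SVP in the gas phase turned out 9.9 kcal/mol too high.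

Now H6 and H3 once more, this time on the far side of the saddle point. 73% of the way along the stretch of the path in which the bonds change, the electronic energy at B3LYP-D3(BJ)/def2-SVP in the gas phase lies 11.5 kcal/mol above the complex of the two partners; H6-C7 measures 1.11 Å (bond order 0.84), H3-O9 measures 0.98 Å (0.73), H6-C6 measures 1.74 Å (0.09), O3-H3 measures 1.53 Å (0.14). The point at 73% of that stretch is not the path's end: its energy stands 13.9 kcal/mol above the minimum at the product end of the path. The step has a -2.4 kcal/mol reaction energy in electronic energy between the minima at the two ends of the path at B3LYP-D3(BJ)/def2-SVP in the gas phase.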